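Which bonds change in the step `CCO/[CH:6]=[CH:4]/[CH2:1][O:5][C:7](N(C)C)=[S:3]>>CCO[C@H:6]([CH:4]=[CH2:1])[S:3][C:7](N(C)C)=[O:5]`, and how does the computed barrier of this step stand in its class? In the reactant `CCO/[CH:6]=[CH:4]/[CH2:1][O:5][C:7](=[S:3])N(C)C`, C6 carries an ethoxy group and one hydrogen and is double-bonded to C4; C1 is a methylene carbon between C4 and O5, and O5 is bonded to C7, which carries a dimethylamino group and a double bond to S3. In the product `[CH2:1]=[CH:4][C@@H:6](OCC)[S:3][C:7](=[O:5])N(C)C`, C6 bears four different substituents, namely hydrogen, the ethoxy group, S3 and a vinyl group made up of C4 and C1, and it is drawn with one defined configuration. As drawn, from left to right, this step is a [3,3] rearrangement of an O-allylic thiono compound to the S-allylic thiolo compound, drawn as one step. The new bond is S3-C6, which joins the sulfur of the thiocarbonyl group to the carbon bearing the ethoxy group. The bond that breaks is O5-C1, between the oxygen on C7 and the methylene carbon. At C7, C7-O5 rises to a double bond and S3-C7 drops to a single bond, giving a carbonyl group flanked by S3 and the dimethylamino group. Along the carbon chain, C1-C4 rises to a double bond and C4-C6 drops to a single bond. Every structure stays as optimised in the gas phase; a solvent model changes the energy alone; every barrier is taken from the reactant at its lowest located minimum; all barriers rest on electronic energies from B3LYP-D3(BJ)/def2-SVP. This step has a barrier of 21.6 kcal/mol in the gas phase and one of 20.5 kcal/mol in a conductor-like polarizable continuum model of toluene: a change of -1.1 kcal/mol. In the class as counted, 367 steps, the barrier shifts by a median of -0.9 kcal/mol, in eight of ten steps by -1.3 kcal/mol to -0.3 kcal/mol; this step, itself counted, lies within that span. Turning to a further step of this class, the estimate of the barrier in the conductor-like model of toluene is the value in the gas phase less 0.9 kcal/mol, in most cases within 0.6 kcal/mol, the span's greatest distance from the median; such a margin leaves the continuum model's own error aside; more than half of the median shift is margin here (0.6 kcal/mol of 0.9 kcal/mol): the direction carries to a further step, the size much less so. Carried out on this step, the rule gives 21.6 kcal/mol less 0.9 kcal/mol, that is 20.7 kcal/mol, beside 20.5 kcal/mol computed in the conductor-like model of toluene; the two lie 0.2 kcal/mol apart, inside the margin; the barrier in the gas phase, left as it is, lies 1.1 kcal/mol from the value computed in the conductor-like model of toluene.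

How often such an estimate holds was counted on some computed cases of the class; for further cases it may hold less often.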